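`CC(=O)[CH:5]=[N+:1]=[N-:3].COC(OC)[C:8]#[C:2]C`

What sits on the reacting atoms? In the diazo compound, C5 carries an acetyl group and one hydrogen and is joined to N1, which is joined to N3. In the alkyne, C2 carries a methyl group and C8 carries a carbon with two methoxy groups. The step as drawn is `CC(=O)[CH:5]=[N+:1]=[N-:3].COC(OC)[C:8]#[C:2]C>>COC(OC)[C:8]1=[C:2](C)[C@H:5](C(C)=O)[N:1]=[N:3]1`. As drawn, from left to right, this step is a 1,3-dipolar cycloaddition of a diazo compound to an alkyne. Two bonds form, C5-C2 and N3-C8. C5-N1 drops to a single bond, C2-C8 drops from a triple to a double bond, and the product holds a ring of five atoms with C5 as its one tetrahedral ring atom.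

What has to be known is how high the climb stands and how much energy the step releases. Can the structures alone say? The forecaster reasoned that the acetyl group on C5 would make the diazo compound less reactive than a simple one. It thought the alkyne lacked any strongly withdrawing group and expected only a moderate orbital match. From these two points the forecaster expected a barrier typical of an unactivated alkyne meeting a stabilised diazo compound. The forecaster reasoned that trading two pi bonds for two sigma bonds should release plenty of energy. It thought a tetrahedral C5 and the lost conjugation of the acetyl group would keep the release short of the maximum.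

Any number needs its reference fixed. Unless something else is named, barriers are counted from the separated molecules and given in electronic energy, in the gas phase, at ωB97M-V/def2-TZVP//B3LYP-D3(BJ)/def2-SVP. The calculation finds a 16.3 kcal/mol barrier at ωB97M-V/def2-TZVP//B3LYP-D3(BJ)/def2-SVP in the gas phase, in electronic energy, above the separated molecules. The blind forecast of 24.0 kcal/mol for the barrier in electronic energy above the separated molecules at ωB97M-V/def2-TZVP//B3LYP-D3(BJ)/def2-SVP in the gas phase was 7.7 kcal/mol too high.

Does another level give the same answer on the same geometries? With the saddle point and the minima on both sides kept as optimised at B3LYP-D3(BJ)/def2-SVP, the barrier in electronic energy above the separated molecules in the gas phase comes to 11.6 kcal/mol at B3LYP-D3(BJ)/def2-SVP, 18.8 kcal/mol at M06-2X/def2-TZVP, 11.2 kcal/mol at PBE0-D3(BJ)/def2-SVP, 19.6 kcal/mol at ωB97X-D/def2-TZVP and 16.3 kcal/mol at ωB97M-V/def2-TZVP. Each value needs checking against the level that built the geometry. Set against B3LYP-D3(BJ)/def2-SVP, M06-2X/def2-TZVP//B3LYP-D3(BJ)/def2-SVP raises the barrier, counted from the separated molecules, by 7.2 kcal/mol; both barriers are in electronic energy in the gas phase. The next comparison is of the same kind: set against B3LYP-D3(BJ)/def2-SVP, ωB97X-D/def2-TZVP//B3LYP-D3(BJ)/def2-SVP raises the barrier, counted from the separated molecules, by 8.0 kcal/mol; both barriers are in electronic energy in the gas phase. A third check remains: set against B3LYP-D3(BJ)/def2-SVP, PBE0-D3(BJ)/def2-SVP//B3LYP-D3(BJ)/def2-SVP moves the barrier, counted from the separated molecules, by 0.4 kcal/mol: the two values count as about the same; both barriers are in electronic energy in the gas phase.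

The last question about the climb is what a surrounding medium does to it. Going from the gas phase to a conductor-like polarizable continuum model of toluene at B3LYP-D3(BJ)/def2-SVP, in electronic energy, raises the barrier, counted from the separated molecules, by 2.0 kcal/mol, and going from the gas phase to the SMD (solvation model based on density) continuum model of toluene at B3LYP-D3(BJ)/def2-SVP, in electronic energy, raises the barrier, counted from the separated molecules, by 2.3 kcal/mol. The second solvent comes next: going from the gas phase to a conductor-like polarizable continuum model of acetonitrile at B3LYP-D3(BJ)/def2-SVP, in electronic energy, raises the barrier, counted from the separated molecules, by 3.7 kcal/mol, and going from the gas phase to the SMD (solvation model based on density) continuum model of acetonitrile at B3LYP-D3(BJ)/def2-SVP, in electronic energy, raises the barrier, counted from the separated molecules, by 3.6 kcal/mol.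

Where does the step lead? The step ends in a reaction energy of -40.3 kcal/mol at ωB97M-V/def2-TZVP//B3LYP-D3(BJ)/def2-SVP in the gas phase, in electronic energy, between the minima at the two ends of the path. The same minima have a reaction energy of -35.1 kcal/mol at B3LYP-D3(BJ)/def2-SVP in the gas phase, in electronic energy, between the minima at the two ends of the path. The relaxed molecules have a reaction energy of -51.3 kcal/mol at ωB97M-V/def2-TZVP//B3LYP-D3(BJ)/def2-SVP in the gas phase, in electronic energy, between the separate, relaxed molecules of the two sides. The blind forecast of -42.0 kcal/mol for the reaction energy in electronic energy between the separate, relaxed molecules of the two sides at ωB97M-V/def2-TZVP//B3LYP-D3(BJ)/def2-SVP in the gas phase was 9.3 kcal/mol too high.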